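`Fc1ccc([N:3]=[N+:7]=[N-:9])cc1.N#CC[CH:6]=[CH2:5]>>N#CC[C@H:6]1[N:9]=[N:7][N:3](c2ccc(F)cc2)[CH2:5]1`

`C=CC[N:3]=[N+:7]=[N-:9].N#CC[CH:6]=[CH2:5]>>C=CC[N:3]1[N:7]=[N:9][C@@H:6](CC#N)[CH2:5]1`

Each of the two reactions drawn here, read from left to right, is a 1,3-dipolar cycloaddition of an azide to an alkene.

In both members the alkene is the same molecule: C5 is its terminal methylene carbon, C6 its inner carbon, and C6 carries a methylene group that ends in a cyano group. The azide unit is also common to both, a chain of three nitrogens in which N3 bears the substituent, N7 is the central atom with a formal positive charge, and N9 is the terminal atom with a formal negative charge. In the 4-fluorophenyl member and the allyl member alike, two bonds form, N3-C5 and N9-C6, and no bond breaks outright. As drawn, N3-N7 drops to a single bond, and C5-C6 drops to a single bond. The formal charges are absent from the drawn products. The one group that is changed is the substituent on N3, and N3 is an atom that gains a bond in the reaction. The group therefore stands directly on a reacting atom. In the 4-fluorophenyl member, N3 is bonded to a carbon of a benzene ring, and fluorine stands on the ring carbon opposite. In the allyl member, N3 is bonded to a methylene carbon that leads to a terminal carbon-carbon double bond, and that double bond is drawn unchanged in the product. Each product is a triazoline, a five-membered ring of N3, N7, N9, C6 and C5 with a double bond between N7 and N9; it keeps the substituent on N3 and the cyano-bearing methylene group on C6.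

Either member's barrier starts from the separated molecules; all barriers here are electronic energies in the gas phase; each structure is the one optimised at B3LYP-D3(BJ)/def2-SVP, whatever the level of its energy; which barrier is the lower is said only for gaps over 1.0 kcal/mol.

The barriers at B3LYP/def2-SVP are 19.9 kcal/mol for the 4-fluorophenyl member and 18.1 kcal/mol for the allyl member: the allyl member has the lower barrier, by 1.8 kcal/mol.

At B3LYP-D3(BJ)/def2-SVP, the 4-fluorophenyl member has a barrier of 11.7 kcal/mol and the allyl member one of 10.6 kcal/mol: the two lie 1.1 kcal/mol apart, and the allyl member has the lower barrier.

With the change of level the 4-fluorophenyl member's barrier moves by -8.2 kcal/mol and the allyl member's by -7.5 kcal/mol; the gap, the allyl member's barrier less the 4-fluorophenyl member's, goes from -1.8 kcal/mol to -1.1 kcal/mol: a move of 0.7 kcal/mol.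

Among 837 counted pairs that 758 reactions of the class form, by size, the median move is 7.5 kcal/mol for a barrier and 0.6 kcal/mol for a gap, and eight gaps of ten move by 1.3 kcal/mol or less; the order that is called at B3LYP/def2-SVP, in 458 pairs, stands at B3LYP-D3(BJ)/def2-SVP in 372, is turned round in 2 and is too close to call in 84; this pair is among those counted.

Turning to a further pair of the class, take the gap at B3LYP/def2-SVP as the estimate of the gap at B3LYP-D3(BJ)/def2-SVP, usually to within 1.3 kcal/mol; a single barrier is another matter: its median move, 7.5 kcal/mol, is at least twice the gap's, 0.6 kcal/mol; these numbers are on the change of level alone, not on how true either level is.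

This pair's gap moves by 0.7 kcal/mol, within the allowance of 1.3 kcal/mol; and the order stands: the lower barrier is the allyl member's at B3LYP/def2-SVP and at B3LYP-D3(BJ)/def2-SVP.

How often such an estimate holds was counted on some computed cases of the class; for further cases it may hold less often.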